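Groups at the reacting atoms, as drawn in `C[C:1]#[CH:9].CC(=O)OC[S:5][OH:3]>>CC(=O)OC[S@@:5](/[CH:9]=[CH:1]/C)=[O:3]`: a methyl group on C1 of the alkyne, one hydrogen on its terminal carbon C9, and on S5 of the acid a methylene group whose remaining bond goes to the single-bonded oxygen of an acetate ester. The step drawn here, read from left to right, is a syn addition of a sulfenic acid to an alkyne over five centres, giving the vinyl sulfoxide. The alkyne is propyne. In the acid, S5 is bonded to O3, and O3 carries H3. H3 passes from O3 to C1, so C1-H3 forms and O3-H3 breaks. C9-S5 forms in the same step. C1-C9 is drawn triple on the left and double on the right. The sulfur-oxygen bond is drawn single in the acid and double in the sulfoxide, where O3 has no hydrogen. S5 is drawn there as a stereocentre, bonded to O3, the methylene carbon and C9. In the product, C1 carries the methyl group and the former H3, while C9 carries S5 and its own hydrogen. The methyl group and S5 are drawn trans across that double bond, H3 and S5 cis. A barrier is counted from the separated molecules; no structure was relaxed in a solvent model: each such model acts on the gas-phase geometries as they are; every barrier here is an electronic energy at B3LYP-D3(BJ)/def2-SVP. This step has a barrier of 17.7 kcal/mol in the gas phase and one of 19.5 kcal/mol in a conductor-like polarizable continuum model of acetonitrile; the shift with the change of medium is +1.8 kcal/mol. In the class as counted, 338 steps, the barrier shifts by a median of +3.0 kcal/mol, in eight of ten steps by +2.3 kcal/mol to +3.7 kcal/mol; this step, itself counted, lies below that span. Where a further step of this class comes in, the class's rule gives that step's barrier in the conductor-like model of acetonitrile as the one in the gas phase plus 3.0 kcal/mol; the margin that goes with the estimate is 0.7 kcal/mol, the span's greatest distance from the median; that margin is on the change of medium alone. Worked through for this step, 17.7 kcal/mol plus 3.0 kcal/mol equals 20.7 kcal/mol, and the calculation in the conductor-like model of acetonitrile has 19.5 kcal/mol; the gap, 1.2 kcal/mol, lies outside the margin; without the 3.0 kcal/mol of the rule the gap is 1.8 kcal/mol.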